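`CO[c:4]1o[cH:3][cH:2][cH:7]1.C1CC1[CH:8]=[O:6]`

The bonds change within a ring of six reacting atoms at the saddle point, made up of C3, C2, C7 and C4 of the furan `COc1ccco1` and of C8 and O6 of the aldehyde `O=CC1CC1`. In labelled form the step is `CO[c:4]1o[cH:3][cH:2][cH:7]1.C1CC1[CH:8]=[O:6]>>CO[C@:4]12O[C@H:3]([CH:2]=[CH:7]1)[C@H:8](C1CC1)[O:6]2`. Two bonds form: C3-C8 is a new bond between carbon atoms, and C4-O6 is a new bond from the methoxy-bearing ring carbon to the carbonyl oxygen. Inside the furan, C3-C2 drops to a single bond and C7-C4 drops to a single bond, while C2-C7 rises to a double bond. On the aldehyde side, C8-O6 drops to a single bond. The product `CO[C@@:4]12[CH:7]=[CH:2][C@@H:3](O1)[C@H:8](C1CC1)[O:6]2` is bicyclic, with C4 bound to three oxygen atoms and C8 still carrying its cyclopropyl group. The transition state treated in this case is the endo one.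

The saddle point and the minima on both sides were optimised at B3LYP-D3(BJ)/def2-SVP in the gas phase, and every other level discussed below is a single point on those structures. What the case can show is therefore narrow. How high is the barrier at the level of the geometries? What does each of the other three levels give for it, and what for the reaction energy? By how much does each number differ from that of the optimisation level? One convention has to come before any of the energies: barriers are counted from the separated molecules; unless something else is named they are given in electronic energy, in the gas phase, at B3LYP-D3(BJ)/def2-SVP.

For the barrier, keeping the structures of the saddle point and of the minima on both sides as B3LYP-D3(BJ)/def2-SVP gave them, the barrier in electronic energy above the separated molecules in the gas phase is 16.8 kcal/mol at B3LYP-D3(BJ)/def2-SVP, 15.7 kcal/mol at B3LYP-D3(BJ)/6-31G(d), 19.1 kcal/mol at ωB97X-D/6-311+G(d,p) and 20.9 kcal/mol at ωB97X-D/def2-TZVP.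

The reaction energies are taken in the same order of levels. The optimisation level yields a reaction energy of 1.9 kcal/mol in electronic energy between the separate, relaxed molecules of the two sides at B3LYP-D3(BJ)/def2-SVP in the gas phase. With the second basis set and the same functional, the calculation finds a reaction energy of 0.3 kcal/mol in electronic energy between the separate, relaxed molecules of the two sides at B3LYP-D3(BJ)/6-31G(d)//B3LYP-D3(BJ)/def2-SVP in the gas phase. The two remaining single points give a reaction energy of 0.4 kcal/mol in electronic energy between the separate, relaxed molecules of the two sides at ωB97X-D/6-311+G(d,p)//B3LYP-D3(BJ)/def2-SVP in the gas phase and a reaction energy of 2.2 kcal/mol in electronic energy between the separate, relaxed molecules of the two sides at ωB97X-D/def2-TZVP//B3LYP-D3(BJ)/def2-SVP in the gas phase.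

There remain the shifts of the barrier against the level of the geometries, which are available for two levels. As for the one, in electronic energy in the gas phase, the change from B3LYP-D3(BJ)/def2-SVP to ωB97X-D/6-311+G(d,p)//B3LYP-D3(BJ)/def2-SVP raises the barrier, counted from the separated molecules, by 2.3 kcal/mol. As for the other, in electronic energy in the gas phase, the change from B3LYP-D3(BJ)/def2-SVP to ωB97X-D/def2-TZVP//B3LYP-D3(BJ)/def2-SVP raises the barrier, counted from the separated molecules, by 4.1 kcal/mol. Outside that comparison, ωB97M-V/def2-TZVP, which benchmarks usually find more accurate, gives this step a reaction energy of -2.7 kcal/mol on the same geometries. In electronic energy the step is therefore downhill, not uphill.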